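The ring of atoms in which the bonds change has six members, four carbons from the diene and two from the dienophile, marked by the labels in `FC(F)(F)/[CH:3]=[CH:6]/[CH:8]=[CH2:7].C=CC(=O)[CH:4]=[CH2:2]>>C=CC(=O)[C@@H:4]1[CH2:7][CH:8]=[CH:6][C@@H:3](C(F)(F)F)[CH2:2]1`: C7, C8, C6 and C3 on one side, C4 and C2 on the other. The ends of the diene are C7, a methylene carbon, and C3, which carries a trifluoromethyl group. The dienophile is divinyl ketone, a carbonyl carbon with a vinyl group on each side. One of these vinyl groups reacts, with C4 as the carbon attached to the carbonyl carbon and C2 as its methylene end. The path here is the exo one, and it is s-cis: the oxygen of the carbonyl group on C4 lies on the same side of its bond to C4 as the double bond C4-C2. Two bonds form, C7-C4 and C3-C2. C8-C6 rises to a double bond, and C7-C8, C6-C3 and C4-C2 each drop to a single bond. In the new six-carbon ring, C3 bears the trifluoromethyl group and C4 bears the carbonyl group with its remaining vinyl group, and C2 stands between those two carbons.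

This reaction's class has a card (a summary in numbers, counted over reactions of one class), which rests on 50 reactions of our own computing; each is, as drawn, a Diels-Alder reaction; without exception they pair itaconic anhydride or a monosubstituted alkene with a 1-substituted or 2-substituted open-chain diene, or a 1,1-disubstituted alkene with a 2-substituted one; of each the card counts the path that puts the dienophile's carbonyl group on its double bond exo (away from the diene's inner carbons) and places the carbon that bears it 1,3 to the diene's substituted carbon on the new ring. Measured from the separated molecules, every barrier here is an electronic energy at ωB97M-V/def2-TZVP//B3LYP-D3(BJ)/def2-SVP in the gas phase. From 15.3 kcal/mol to 22.0 kcal/mol run the middle eight tenths of the card's barriers; the median of all is 16.7 kcal/mol. With each member left out in turn, the median of the others misses its barrier by 2.0 kcal/mol on the mean and comes within two kcal/mol for 72% of them. Estimated from the other members alone, this reaction's barrier is 16.7 kcal/mol. This reaction's own calculation finds a barrier of 15.7 kcal/mol. The range of eight in ten of the card's barriers has this one inside it. The estimate stands 1.0 kcal/mol too high, which is smaller than the 2.0 kcal/mol that the card errs by on the mean. Of the two forming bonds the card counts, in each reaction, the shorter and the longer; at the saddle point, for the shorter forming bond (C3-C2 here) the card's middle eight tenths run from 2.05 Å to 2.13 Å, the card's estimate is 2.10 Å, the calculated length 2.11 Å; for the longer forming bond (C7-C4 here) the card's middle eight tenths run from 2.39 Å to 2.50 Å, the card's estimate is 2.45 Å, the calculated length 2.48 Å.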